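`C[C@@H](O)[C@@H:4]([OH:7])[CH:3]=[O:5]`

Ring first: at the saddle point the reacting atoms C3, C4, O5, O7, H4 and H7 form a ring of six atoms. Drawn out, the step is `C[C@@H](O)[C@@H:4]([OH:7])[CH:3]=[O:5]>>C[C@@H](O)[C:4](=[O:7])[CH2:3][OH:5]`. What changes in this step is this: a carbon-hydrogen bond forms, a hydrogen-oxygen bond forms, a carbon-hydrogen bond breaks, a hydrogen-oxygen bond breaks, a carbon-oxygen single bond becomes a double bond and a carbon-oxygen double bond becomes a single bond; the class of this step holds steps that start from one molecule, taken from two public data sets and computed anew, that share one pattern of such changes with it. The class takes in which changing bonds share an atom and leaves out all else in a structure; in size the members go up to 10 non-hydrogen atoms. Start with the reactant, a four-carbon chain with an aldehyde at one end. C3 is the aldehyde carbon: it is double-bonded to O5, carries one hydrogen of its own and is joined to C4. C4 is a stereocentre bearing H4 and the hydroxyl group O7-H7. Its remaining neighbour is a second stereocentre, which bears a hydroxyl group and the terminal methyl group. Now the two hydrogens. H4 starts on C4 and ends on C3: C4-H4 breaks and C3-H4 forms. H7 starts on O7 and ends on O5: O7-H7 breaks and O5-H7 forms. On the heavy atoms, C4-O7 rises to a double bond and C3-O5 drops to a single bond. The product is a ketone: O7 is now the carbonyl oxygen on C4, and C3 is a methylene carbon bearing the new hydroxyl group O5-H7. The two barriers are taken from the minimum at the reactant end of the path; one level serves throughout, B3LYP-D3(BJ)/def2-SVP in the gas phase, for geometries and harmonic frequencies too; in this class one molecule passes through the saddle point. Vibrations keep half a quantum each even at absolute zero: the zero-point energy; its change on the way to the saddle point goes into the barrier. In electronic energy the barrier is 41.9 kcal/mol, with zero-point energy 38.6 kcal/mol: this step's correction comes to -3.3 kcal/mol. 76 steps of the class are counted: their median correction is -4.2 kcal/mol, and four of five run from -5.1 kcal/mol to -3.3 kcal/mol; this step's correction lies at the upper end of that range. With 4.2 kcal/mol taken off, the electronic barrier met the barrier with zero-point energy within 0.9 kcal/mol in at least four of five counted steps; the same serves for a further step of the class. Tried on this step: 41.9 kcal/mol with 4.2 kcal/mol taken off comes to 37.7 kcal/mol; the calculation gives 38.6 kcal/mol: 0.9 kcal/mol off, inside the margin.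

How often such an estimate holds was counted on some computed cases of the class; for further cases it may hold less often.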